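On the left of `CCC[CH-:1][S@@+:4](C)[C:6](C)(C)[CH3:8]>>CCC[CH2:1][S:4]C.C[C:6](C)=[CH2:8]`, the positively charged sulfur S4 carries a methyl group, the carbon C1, and a tert-butyl group joined through its quaternary carbon C6. Right next to S4, C1 bears the formal negative charge, one hydrogen and a propyl chain. Besides two methyl groups, C6 carries C8, a third methyl carbon, and H8 is one of the three hydrogens on C8. The reactant is one neutral molecule overall, with its two formal charges on neighbouring atoms. As drawn, from left to right, this step is an alpha',beta elimination of a free sulfonium ylide over five centres, the ylide carbon taking the beta hydrogen, giving an alkene and a sulfide. One bond forms and two break: H8-C8 breaks, H8-C1 forms, and C6-S4 breaks as well. The one molecule becomes two. In butyl methyl sulfide, `CCC[CH2:1][S:4]C`, C1 now bears two hydrogens and no charge, and S4 is a neutral sulfur with two carbon groups. In isobutene, `[CH2:8]=[C:6](C)C`, C8-C6 is the new double bond, with C8 as a methylene end and C6 bearing the two remaining methyl groups. Barriers from the reactant at its lowest located minimum, in electronic energy, in the gas phase, on geometries optimised at B3LYP-D3(BJ)/def2-SVP. At B3LYP/def2-SVP this step's barrier is 7.8 kcal/mol, at B3LYP-D3(BJ)/def2-SVP 9.2 kcal/mol: a move by +1.4 kcal/mol. Computed alike, 62 steps of its class show a median move of +0.2 kcal/mol; eight of ten moves range from -0.9 kcal/mol to +0.8 kcal/mol: this step lies over the upper end of that span. In the median the class hardly moves, by +0.2 kcal/mol: what matters is the allowance; the B3LYP-D3(BJ)/def2-SVP barrier of a next step computed alike is estimated from its B3LYP/def2-SVP barrier by adding the class's median, and 1.1 kcal/mol is the allowance: in the class itself that held for eight of ten or more of the steps. Before anything is added, this step's two barriers stand 1.4 kcal/mol apart; after the median is added the sum, 8.0 kcal/mol, stands 1.2 kcal/mol away, outside the allowance. This step belongs to the 62 steps counted. On the same geometries the more reliable ωB97M-V/def2-TZVP gives this step a barrier of 18.9 kcal/mol.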